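Question: how high is the barrier of the step below, and how does its number depend on the starting point of the count and on the level of theory?

On the left of `C1CC1[C:1]#[N+:9][O-:6].CC(=O)[C:7]#[CH:4]>>CC(=O)[c:7]1[c:1](C2CC2)[n:9][o:6][cH:4]1`, C1 carries the cyclopropyl ring and is triply bonded to N9, which is bonded to O6. N9 bears a formal positive charge and O6 a formal negative one. In the other partner, C7 carries the acetyl group and is triply bonded to C4, which carries only a hydrogen. Two bonds form, C1-C7 and O6-C4. The product ring runs C7, C1, N9, O6, C4, with the acetyl group on C7 and the cyclopropyl ring on C1 as neighbours.

As drawn, from left to right, this step is a 1,3-dipolar cycloaddition of a nitrile oxide to an alkyne.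

The forecaster expected the step to run strongly downhill because the product would gain a conjugated five-membered ring. The forecaster reasoned that the ketone on C7 would speed the addition. It reasoned that C4 should carry the larger coefficient of the alkyne's low unoccupied orbital and, mistakenly, that C1 should carry the larger coefficient of the dipole's occupied orbital, which in a nitrile oxide is largest on the oxygen. From that mistaken premise it concluded that joining C1 to C7 and O6 to C4 would be the electronically less favoured orientation. The cyclopropyl group on C1 was thought to come close to the acetyl group on C7, and the forecaster expected a further cost from that contact. This path should then have a somewhat higher barrier than the reverse orientation.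

Throughout, the level is ωB97M-V/def2-TZVP//B3LYP-D3(BJ)/def2-SVP in the gas phase, the energies are given in electronic energy and a barrier is counted from the separated molecules, unless something else is named. The saddle point stands at a barrier of 9.1 kcal/mol above the separated molecules, in electronic energy at ωB97M-V/def2-TZVP//B3LYP-D3(BJ)/def2-SVP in the gas phase. The blind forecast of 16.0 kcal/mol for the barrier in electronic energy above the separated molecules at ωB97M-V/def2-TZVP//B3LYP-D3(BJ)/def2-SVP in the gas phase came out 6.9 kcal/mol too high.

The count can also start from the minimum at the reactant end of the path. That zero yields a barrier of 16.0 kcal/mol above the complex of the two partners, in electronic energy at ωB97M-V/def2-TZVP//B3LYP-D3(BJ)/def2-SVP in the gas phase.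

The same geometries can be scored again at other levels. With the saddle point and the minima on both sides kept as optimised at B3LYP-D3(BJ)/def2-SVP, the barrier in electronic energy above the separated molecules in the gas phase comes to 5.5 kcal/mol at B3LYP-D3(BJ)/def2-SVP, 4.0 kcal/mol at B3LYP-D3(BJ)/6-31G(d), 9.0 kcal/mol at ωB97X-D/def2-SVP, 11.7 kcal/mol at ωB97X-D/def2-TZVP and 9.1 kcal/mol at ωB97M-V/def2-TZVP. Set against the geometry's own level, from B3LYP-D3(BJ)/def2-SVP to B3LYP-D3(BJ)/6-31G(d)//B3LYP-D3(BJ)/def2-SVP the barrier, counted from the separated molecules, falls by 1.5 kcal/mol; both barriers are in electronic energy in the gas phase. On the same footing, from B3LYP-D3(BJ)/def2-SVP to ωB97X-D/def2-SVP//B3LYP-D3(BJ)/def2-SVP the barrier, counted from the separated molecules, rises by 3.5 kcal/mol; both barriers are in electronic energy in the gas phase. Likewise, from B3LYP-D3(BJ)/def2-SVP to ωB97X-D/def2-TZVP//B3LYP-D3(BJ)/def2-SVP the barrier, counted from the separated molecules, rises by 6.2 kcal/mol; both barriers are in electronic energy in the gas phase.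

The step ends with a reaction energy that comes to -88.8 kcal/mol between the separate, relaxed molecules of the two sides, in electronic energy at ωB97M-V/def2-TZVP//B3LYP-D3(BJ)/def2-SVP in the gas phase. The blind forecast of -62.0 kcal/mol for the reaction energy in electronic energy between the separate, relaxed molecules of the two sides at ωB97M-V/def2-TZVP//B3LYP-D3(BJ)/def2-SVP in the gas phase came out 26.8 kcal/mol too high. The path covers a reaction energy that comes to -82.0 kcal/mol between the minima at the two ends of the path, in electronic energy at ωB97M-V/def2-TZVP//B3LYP-D3(BJ)/def2-SVP in the gas phase. The geometries' own level gives a reaction energy that comes to -77.5 kcal/mol between the minima at the two ends of the path, in electronic energy at B3LYP-D3(BJ)/def2-SVP in the gas phase.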